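The step as drawn is `O=C[N:4]([CH:8]=[O:6])[CH3:1]>>O=C/[N:4]=[CH:8]/[O:6][CH3:1]`: on the nitrogen N4 of the reactant sit a methyl group, whose carbon is C1, and two formyl groups, one of which holds C8 and O6. The class of this step gathers steps that start from one molecule, drawn from two public data sets and recomputed alike, in each of which, as here, a carbon-oxygen bond forms, a carbon-nitrogen bond breaks, a carbon-nitrogen single bond becomes a double bond and a carbon-oxygen double bond becomes a single bond. The sorting looks at the changing bonds and at which of them share an atom, at nothing beyond in the molecule; the members hold up to 10 non-hydrogen atoms.

N4 bears no hydrogen and stands between three carbons: C1, C8 and the carbon of the second formyl group. C1 carries three hydrogens and has N4 as its one other neighbour. C8 carries one hydrogen and is doubly bonded to O6, a terminal oxygen with no further partner. N4 and O6 are both joined to C8, so the methyl carbon C1 shifts between two atoms that flank one carbon. In this one step C1-O6 forms and C1-N4 breaks, while N4-C8 rises to a double bond and C8-O6 drops to a single bond. At the saddle point the reacting atoms C1, N4, C8 and O6 form a ring of four atoms. New in the product is the methyl group on O6, which now links C1 to C8. C8 bears O6, its hydrogen and the double bond to N4, and N4 bears the second formyl group. As drawn, that formyl group and O6 stand on opposite sides of the double bond.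

Electronic energies in the gas phase, barriers from the minimum at the reactant end of the path; both levels on geometries from B3LYP-D3(BJ)/def2-SVP. From B3LYP-D3(BJ)/def2-SVP to ωB97M-V/def2-TZVP this step's barrier goes from 75.2 kcal/mol to 76.5 kcal/mol: by +1.3 kcal/mol. For that change the class's median is -1.3 kcal/mol over 122 steps computed alike; eight of ten lie between -2.6 kcal/mol and +2.0 kcal/mol; this step lies inside that span. The class moves by -1.3 kcal/mol in the median, by less than its allowance; on a single step the median may help or not; what carries over to a next step computed alike is the barrier at B3LYP-D3(BJ)/def2-SVP plus the class's median, with an allowance of 3.3 kcal/mol, as an estimate of the barrier at ωB97M-V/def2-TZVP: it held in eight of ten or more of these steps. This step's own barriers, 75.2 kcal/mol at B3LYP-D3(BJ)/def2-SVP and 76.5 kcal/mol at ωB97M-V/def2-TZVP, differ by 1.3 kcal/mol; the class's median added gives a sum of 73.9 kcal/mol, 2.6 kcal/mol away: within the allowance; for this one step adding the median widens the miss. This step is one of the 122 steps counted.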